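The question: how high is the barrier of the step `Fc1ccc(/[CH:5]=[CH:3]/[CH:2]=[CH2:9])cc1.FC[CH:4]=[O:1]>>FC[C@H:4]1[CH2:9][CH:2]=[CH:3][C@@H:5](c2ccc(F)cc2)[O:1]1` at each level of theory applied to one set of structures?

Two bonds have to be made, C9-C4 and C5-O1. No bond breaks as drawn. C4-O1 drops to a single bond, C9-C2 drops to a single bond and C3-C5 drops to a single bond, while C2-C3 rises to a double bond. C9 and C5 are the two ends of the chain C9, C2, C3, C5, and C4 and O1 are the two atoms of the carbonyl group, so a ring closes. The product is a six-membered ring of O1, C4, C9, C2, C3 and C5, with the fluoromethyl group on C4 and the fluorophenyl group on C5.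

The step drawn here, read from left to right, is a hetero-Diels-Alder reaction of a diene with a heterodienophile.

The saddle point and the minima on both sides were optimised at B3LYP-D3(BJ)/def2-SVP in the gas phase. At the saddle point the reacting atoms form a ring of six atoms, and the shape is endo. How high is the barrier at the geometry's own level? What do single points on those structures give, and how far does each lie from that value?

Unless something else is named, an energy here is an electronic energy at B3LYP-D3(BJ)/def2-SVP in the gas phase and a barrier is counted from the separated molecules. The calculation finds a 14.5 kcal/mol barrier at B3LYP-D3(BJ)/def2-SVP in the gas phase, in electronic energy, above the separated molecules. A single point with the other basis set yields a 13.9 kcal/mol barrier at B3LYP-D3(BJ)/6-31G(d)//B3LYP-D3(BJ)/def2-SVP in the gas phase, in electronic energy, above the separated molecules. A single point with the other functional and the original basis set yields a 17.8 kcal/mol barrier at ωB97X-D/def2-SVP//B3LYP-D3(BJ)/def2-SVP in the gas phase, in electronic energy, above the separated molecules.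

Now the reaction energies. The geometry's own level has a reaction energy of -25.5 kcal/mol at B3LYP-D3(BJ)/def2-SVP in the gas phase, in electronic energy, between the separate, relaxed molecules of the two sides. The single point with the other basis set yields a reaction energy of -25.2 kcal/mol at B3LYP-D3(BJ)/6-31G(d)//B3LYP-D3(BJ)/def2-SVP in the gas phase, in electronic energy, between the separate, relaxed molecules of the two sides. The single point with the other functional yields a reaction energy of -32.2 kcal/mol at ωB97X-D/def2-SVP//B3LYP-D3(BJ)/def2-SVP in the gas phase, in electronic energy, between the separate, relaxed molecules of the two sides.

What remains is the size of each shift in the barrier. With the basis set exchanged, in electronic energy in the gas phase, the change from B3LYP-D3(BJ)/def2-SVP to B3LYP-D3(BJ)/6-31G(d)//B3LYP-D3(BJ)/def2-SVP moves the barrier, counted from the separated molecules, by 0.6 kcal/mol: the two values count as about the same. With the functional exchanged and the basis set kept, in electronic energy in the gas phase, the change from B3LYP-D3(BJ)/def2-SVP to ωB97X-D/def2-SVP//B3LYP-D3(BJ)/def2-SVP raises the barrier, counted from the separated molecules, by 3.3 kcal/mol.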